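The bonds to make and break in `F[C@@H:5]1[CH:6]=[CH:3][O:1]1>>F/[CH:5]=[CH:6]/[CH:3]=[O:1]` are these. O1-C5 breaks. O1-C3 rises to a double bond, C6-C5 rises to a double bond, and C3-C6 drops to a single bond. Nothing new forms between atoms that were apart on the left.

As drawn, from left to right, this step is a four-electron ring opening of a 2H-oxete.

The ring as drawn has four atoms and one fluorine on it. The fluorine stands on C5, the carbon that loses its link to O1, and it stays there in the open chain.

What I want from these notes: how high is the saddle point of this opening, where is that height counted from, and how far does the number move when the level changes? And where does the path end, in energy, relative to the ring?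

I need a convention before any number goes down. What follows is electronic energy at ωB97M-V/def2-TZVP on geometries from B3LYP-D3(BJ)/def2-SVP in the gas phase wherever nothing else is named, with each barrier counted from the reactant at its lowest located minimum. The ring opens over a barrier in electronic energy above the reactant at its lowest located minimum at ωB97M-V/def2-TZVP//B3LYP-D3(BJ)/def2-SVP in the gas phase that comes to 21.5 kcal/mol.

Now the starting point. There is one molecule on the left, so there are no separated partners to count from and no complex to weigh against them. The path does have a minimum at its reactant end, and that minimum is a starting point in its own right. From that end, the calculation has a barrier in electronic energy above the minimum at the reactant end of the path at ωB97M-V/def2-TZVP//B3LYP-D3(BJ)/def2-SVP in the gas phase that comes to 21.5 kcal/mol.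

Now the level. The geometries stay fixed here, and only the energy evaluated on them changes from one entry to the next. Side by side, the barrier in electronic energy above the reactant at its lowest located minimum in the gas phase, always with the saddle point and the minima on both sides as optimised at B3LYP-D3(BJ)/def2-SVP, comes to 18.5 kcal/mol at B3LYP-D3(BJ)/def2-SVP, 24.2 kcal/mol at M06-2X/def2-TZVP, 21.5 kcal/mol at ωB97X-D/6-311+G(d,p), 22.7 kcal/mol at ωB97X-D/def2-SVP and 21.5 kcal/mol at ωB97M-V/def2-TZVP.

Those are absolute heights. The differences are worth writing down as well, each against the level that produced the geometries, and I keep them apart from the heights so I never mix a shift with a barrier. These notes pick no winner among the levels. Taking them in turn, set against B3LYP-D3(BJ)/def2-SVP, ωB97X-D/def2-SVP//B3LYP-D3(BJ)/def2-SVP raises the barrier, counted from the reactant at its lowest located minimum, by 4.2 kcal/mol, both in electronic energy in the gas phase. Next, set against B3LYP-D3(BJ)/def2-SVP, ωB97X-D/6-311+G(d,p)//B3LYP-D3(BJ)/def2-SVP raises the barrier, counted from the reactant at its lowest located minimum, by 2.9 kcal/mol, both in electronic energy in the gas phase. Then, set against B3LYP-D3(BJ)/def2-SVP, M06-2X/def2-TZVP//B3LYP-D3(BJ)/def2-SVP raises the barrier, counted from the reactant at its lowest located minimum, by 5.7 kcal/mol, both in electronic energy in the gas phase.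

That leaves the other end of the path. The open chain `[O:1]=[CH:3]/[CH:6]=[CH:5]/F` has a carbonyl at O1-C3, and its C6-C5 double bond carries the fluorine. Between the ring and that chain the calculation has a -21.5 kcal/mol reaction energy in electronic energy between the minima at the two ends of the path at ωB97M-V/def2-TZVP//B3LYP-D3(BJ)/def2-SVP in the gas phase. Beside it stands a -26.5 kcal/mol reaction energy in electronic energy between the minima at the two ends of the path at B3LYP-D3(BJ)/def2-SVP in the gas phase.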